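`CC[C:4](=[O:7])[Si:3](C)(C)C`

Si3-O7 and Si3-C4 are the bonds to watch in `CC[C:4](=[O:7])[Si:3](C)(C)C>>CC[C:4][O:7][Si:3](C)(C)C`: which is made and which is broken? The step drawn here, read from left to right, is a 1,2-shift of silicon from carbon to oxygen in an acylsilane. Si3-O7 is new on the product side, and Si3-C4 is gone. What do you have on the left? The reactant `CC[C:4](=[O:7])[Si:3](C)(C)C` has a carbonyl group at its centre: C4 is the carbonyl carbon, joined to O7 by a double bond and directly to Si3. What else sits at the reacting atoms? C4 carries an ethyl group, and Si3 carries three methyl groups. And on the right? The product `CC[C:4][O:7][Si:3](C)(C)C` is a neutral carbene. Count the bonds at C4 there: you find two, one to the ethyl group and one to O7, with no formal charge on the atom. C4-O7 drops to a single bond. O7 now stands between C4 and Si3, so you read a silyl ether oxygen next to the carbene carbon. The geometries, the harmonic frequencies and the energies all come from one level, B3LYP-D3(BJ)/def2-SVP in the gas phase; throughout this class one molecule becomes another; for both reaction energies the reactant side's energy is taken off the product side's: a difference between the reactant and the product, each at its lowest located minimum. This step's reaction energy: 30.8 kcal/mol in electronic energy, 29.8 kcal/mol with zero-point energy; the correction is -1.0 kcal/mol. Every vibration keeps some energy even at absolute zero, its zero-point energy; as many molecules leave as entered, and what changes is how stiff the vibrations are. Over 14,077 computed steps of every class in which one molecule becomes another (up to 26 non-hydrogen atoms), the median of the corrections is 0.0 kcal/mol and four in five fall between -0.9 kcal/mol and +1.8 kcal/mol; for any such step of a class not counted here the electronic reaction energy stands as the estimate; margin 1.8 kcal/mol. Within the class, over 105 counted steps, the correction has its median at -0.7 kcal/mol; -0.9 kcal/mol to -0.3 kcal/mol holds four of five; the step told here stands under that range. For a further step of the class: take 0.7 kcal/mol off its electronic reaction energy to obtain the one with zero-point energy; margin 0.4 kcal/mol, as far as that range reaches from the median; such a margin covers the correction alone and says nothing of how accurate either reaction energy is. Here the rule by the count of molecules leaves 30.8 kcal/mol as it stands, and the calculation gives 29.8 kcal/mol: a gap of 1.0 kcal/mol, inside that rule's margin of 1.8 kcal/mol. The class's rule, worked likewise: 30.8 kcal/mol less 0.7 kcal/mol gives 30.1 kcal/mol, 0.3 kcal/mol from the computed 29.8 kcal/mol, inside the class's margin of 0.4 kcal/mol; here the class's rule comes nearer; since the class's margin is the longer side of the class's range, a step beyond the end nearer the median can still lie inside that margin.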